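In `CC[C:3]#[N+:8][N-:6]C.CCC[C:5]#[N:4]>>CCC[c:5]1[n:6](C)[n:8][c:3](CC)[n:4]1` the bonds to be made are C3-N4 and N6-C5, and none has to be broken outright. As drawn, from left to right, this step is a 1,3-dipolar cycloaddition of a nitrile imine to a nitrile.

The first molecule, `CC[C:3]#[N+:8][N-:6]C`, is a chain of three reacting atoms. C3 is joined by a triple bond to N8, N8 by a single bond to N6, and the drawing places a formal positive charge on N8 and a formal negative charge on N6. An ethyl group sits on C3, attached through its methylene end, and a methyl group sits on N6. N8, the middle atom of the chain, bears no group at all.

The second molecule, `CCC[C:5]#[N:4]`, is butanenitrile, with no formal charges. Its reacting atoms are the two ends of the cyano group: C5 bears a propyl group, attached through a methylene end as well, and N4 is terminal and bears nothing. None of the five reacting atoms carries a hydrogen, in either molecule.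

The product, `CCC[c:5]1[n:6](C)[n:8][c:3](CC)[n:4]1`, is a triazole, and its ring has five atoms. Going round it, C3 is joined to N4, N4 to C5, C5 to N6, N6 to N8, and N8 back to C3. Each group stays where it was in the starting molecules: the ethyl group on C3, the propyl group on C5 and the methyl group on N6, which leaves N4 and N8 as the two bare ring atoms. The product is drawn with no formal charge on any atom.

C3-N4 forms between the carbon end of the first molecule and the nitrogen end of the second. N6-C5 forms between the nitrogen end of the first and the carbon end of the second. C3-N8 and N4-C5, each drawn as a triple bond in its starting molecule, both stand as ring bonds in the product, and N8-N6 stands in the ring as well.

At the saddle point the reacting atoms form a ring of five atoms. From that structure the calculation followed the path down to both ends, and the question for this step is how far along that path the saddle point lies.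

Energies are electronic, at B3LYP-D3(BJ)/def2-SVP in the gas phase, counted from the complex of the two partners; how far a bond has come means the share made of its change in Wiberg bond order between the path's two ends. 14.1 kcal/mol is the barrier, -73.0 kcal/mol the reaction energy. At the saddle point C3-N4 measures 2.17 Å (bond order 0.24) and N6-C5 measures 2.26 Å (bond order 0.22). The 47 steps of its class, computed alike, have a median of 17% for how far the two forming bonds have come at the saddle point, and eight of ten lie between 15% and 18%; here it is 18% on the mean: this step lies at the upper edge of that span, within a point of its end. Halved at the median of their reaction energies, -78.0 kcal/mol, these steps show a median of 17% at the saddle points of the more downhill half and of 17% in the other half: within a point of each other: in this class the two halves do not part; this step is of the less downhill half. From class to class: of the 154 classes computed alike, the third whose median reaction energies are the most downhill (-108.0 kcal/mol to -35.0 kcal/mol) has its classes' saddle points at a median of 26%, the middle third 39%, the third at the uphill end (-10.0 kcal/mol to +38.3 kcal/mol) 51%; this step's class, at -78.0 kcal/mol, is of the first third; for related steps textbooks know this direction, the more downhill the earlier the saddle point, as the Hammond postulate. Eight of ten or more of the steps of this step's class keep within 2 points of its median; allow for as much on a next step of the class.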